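Exam question: describe the step `C/[N+:2]([O-:1])=[CH:8]/c1ccc(Cl)cc1.c1coc([C:3]#[CH:5])n1>>C[N:2]1[O:1][C:3](c2ncco2)=[CH:5][C@H:8]1c1ccc(Cl)cc1` along its path, from the reactant end to the product end.

Answer. The structures come first. In the nitrone, C8 carries one hydrogen and a para-chlorophenyl ring and is joined to N2 by a double bond. N2 carries a methyl group and O1, with a formal positive charge on N2 and a formal negative charge on O1. In the alkyne, C3 bears an oxazole ring, attached through the ring carbon that lies between the ring oxygen and the ring nitrogen, while C5 is the terminal carbon and carries one hydrogen. As drawn, from left to right, this step is a 1,3-dipolar cycloaddition of a nitrone to an alkyne.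

Two new bonds form as drawn, C8-C5 and O1-C3. The drawn product holds a five-membered ring made up of O1, N2, C8, C5 and C3. In that ring, C8-N2 drops to a single bond, and the triple bond between C5 and C3 is drawn as a double bond. C3 keeps the oxazole ring, C8 keeps the para-chlorophenyl ring and its hydrogen, and N2 keeps the methyl group. The formal charges on N2 and O1 are absent from the product as drawn.

The setting, unless another is named: electronic energy, B3LYP-D3(BJ)/def2-SVP, the gas phase, with a barrier measured from the complex of the two partners. By bond order is meant the Wiberg bond order in the IAO basis.

The atom pairs to watch along the path are C8 with C5 and O1 with C3. At 3% of the stretch of the path in which the bonds change, the electronic energy at B3LYP-D3(BJ)/def2-SVP in the gas phase is 10.2 kcal/mol above the complex of the two partners, with C8-C5 at 2.59 Å (bond order 0.06), O1-C3 at 2.52 Å (0.05).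

Where does the transition state lie? The transition state lies at 40% of the stretch of the path in which the bonds change.

How high does it stand? The calculation gives a 19.4 kcal/mol barrier in electronic energy above the complex of the two partners at B3LYP-D3(BJ)/def2-SVP in the gas phase, and beside it a 21.1 kcal/mol barrier in electronic energy above the complex of the two partners at ωB97M-V/def2-TZVP//B3LYP-D3(BJ)/def2-SVP in the gas phase.

How far have the two forming bonds come at the transition state? Early or late is judged here by the bond orders: on average the two forming bonds have come 33% of their way at the transition state (early under 40%, late over 60%), which makes it early; the place on the way, in per cent of the stretch, is a second measure.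

Do C8-C5 and O1-C3 change together or one after the other? Along the path C8-C5 changes before O1-C3. C8-C5 has made half of its change by 46% of the stretch of the path in which the bonds change, and O1-C3 has made half of its change by 62% of that stretch. The path runs in one stage.

The same two atom pairs, C8 with C5 and O1 with C3, come into view once more. At 51% of the stretch of the path in which the bonds change, the electronic energy at B3LYP-D3(BJ)/def2-SVP in the gas phase is 17.0 kcal/mol above the complex of the two partners, with C8-C5 at 1.92 Å (bond order 0.59), O1-C3 at 2.07 Å (0.40).

From the point at 51% of that stretch the energy has 52.0 kcal/mol yet to fall to the minimum at the product end of the path. The step has a reaction energy that comes to -35.0 kcal/mol in electronic energy between the minima at the two ends of the path at B3LYP-D3(BJ)/def2-SVP in the gas phase.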